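The question: for the reaction `C[c:7]1[n:5][cH:8][cH:4][n:10][n:9]1.CO/[CH:11]=[CH:2]/[N+](=O)[O-]>>CO[C@H:11]1[C@@:7]2(C)[N:5]=[CH:8][C@H:4]([N:10]=[N:9]2)[C@@H:2]1[N+](=O)[O-]`, which bonds are new on the product side, which bonds change, and how far is the reaction energy of the step corrected? On the azine `C[c:7]1[n:5][cH:8][cH:4][n:10][n:9]1` a methyl group sits on C7 and a hydrogen on C4; on the alkene `CO/[CH:11]=[CH:2]/[N+](=O)[O-]` a methoxy group and a hydrogen sit on C11, and a nitro group and a hydrogen on C2. As drawn, from left to right, this step is a Diels-Alder reaction of an azine with an alkene or allene. The azine is a six-membered ring of three nitrogen atoms and three carbon atoms. The product `CO[C@@H:11]1[C@@H:2]([N+](=O)[O-])[C@@H:4]2[CH:8]=[N:5][C@@:7]1(C)[N:9]=[N:10]2` is a single bridged molecule. Two bonds form: C7-C11 joins the methyl-bearing ring carbon to the methoxy-bearing alkene carbon, and C4-C2 joins the ring carbon with the hydrogen to the nitro-bearing alkene carbon. No bond breaks as drawn. C7 and C4 are the bridgeheads of the product, with three two-atom bridges between them: N5 and C8, N9 and N10, C11 and C2. C11-C2 drops to a single bond. In the former azine ring, C7-N9, C7-N5, N10-C4 and C8-C4 each drop to a single bond, N9-N10 rises to a double bond, and N5-C8 rises to a double bond. C7, C4, C11 and C2 are all drawn as stereocentres in the product. Throughout this class two molecules become one; for both reaction energies the reactant side's energy is taken off the product side's: a difference between the separate, relaxed molecules of the two sides; the level is B3LYP-D3(BJ)/def2-SVP in the gas phase, for geometries and harmonic frequencies too. The correction of this step is +3.1 kcal/mol: its reaction energy is -5.1 kcal/mol in electronic energy and -2.0 kcal/mol with zero-point energy. The correction is a change in zero-point energy, the energy that every vibration keeps even at absolute zero: two molecules end as one, so free motion has turned into further vibrations, and the product side holds more zero-point energy. Over 22,029 computed steps of every class in which two molecules become one (up to 28 non-hydrogen atoms), the corrections centre on a median of +4.5 kcal/mol, with four in five between +3.4 kcal/mol and +5.6 kcal/mol; a step of an unknown class can go by this: add 4.5 kcal/mol to its electronic reaction energy, give or take 1.1 kcal/mol. That margin comes from the classes counted, most of them cycloadditions, and holds less often outside them. The 586 steps counted for this class have their median correction at +4.1 kcal/mol, and four in five of the corrections lie between +3.6 kcal/mol and +4.6 kcal/mol; the step told here stands under that range. The finer rule puts the reaction energy with zero-point energy of a further step of the class at its electronic reaction energy plus 4.1 kcal/mol, margin 0.5 kcal/mol, that range's farthest reach from its median; the two margins come from how far the corrections scatter; the error of the level itself is in neither. Here the rule by the count of molecules yields -0.6 kcal/mol and the calculation -2.0 kcal/mol: a gap of 1.4 kcal/mol, outside that rule's margin of 1.1 kcal/mol. By the class's rule the estimate is -5.1 kcal/mol plus 4.1 kcal/mol, or -1.0 kcal/mol: a gap of 1.0 kcal/mol to the computed -2.0 kcal/mol, outside that rule's margin of 0.5 kcal/mol; the nearer estimate is the class's. This step's electronic reaction energy is better taken from ωB97M-V/def2-TZVP, which on the same geometries gives -10.3 kcal/mol.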